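Reading the groups off the drawing, with the labels on: `CC(=O)Oc1cccc([C:2]#[N+:7][S-:9])c1.[CH:8]#[CH:3]>>CC(=O)Oc1cccc(-[c:2]2[n:7][s:9][cH:3][cH:8]2)c1`. The step drawn here, read from left to right, is a 1,3-dipolar cycloaddition of a nitrile sulfide to an alkyne. The nitrile sulfide brings a chain of three labelled atoms, C2, N7 and S9. C2 is the carbon end of that chain: it is triply bonded to N7, and its one substituent is a benzene ring. N7, in the middle, carries the formal plus charge. S9, at the other end, carries the formal minus charge and bears nothing beyond N7. On the benzene ring sits an acetyloxy group, an ester joined to the ring through its oxygen. It stands meta to the ring carbon that holds C2, so a single ring carbon with its hydrogen lies between the two substituted positions. The partner is acetylene itself: C8 and C3 are joined by a triple bond, and each carries one hydrogen and nothing else. The two alkyne carbons bear the same thing, so the labels alone tell them apart. Two bonds form. C2-C8 joins the carbon end of the chain to one alkyne carbon, and S9-C3 joins the sulfur end to the other. C2-N7 and C8-C3, each triple on the left, are double in a drawing of the product with localised bonds. What is new on the right is a five-membered ring of C2, N7, S9, C3 and C8, with the formal charges gone from N7 and S9; C2 keeps its substituted benzene ring, and C8 and C3 keep a hydrogen each. Gas phase, electronic energies, barriers from the separated molecules; the geometries come from B3LYP-D3(BJ)/def2-SVP. From M06-2X/def2-TZVP to ωB97M-V/def2-TZVP this step's barrier goes from 10.7 kcal/mol to 9.2 kcal/mol: by -1.5 kcal/mol. The 298 steps of its class computed alike show -1.8 kcal/mol in the median for that change, eight of ten between -2.5 kcal/mol and -1.2 kcal/mol: this step lies inside that span. For a next step of this class computed alike: add the class's median to the barrier at M06-2X/def2-TZVP and allow for 0.7 kcal/mol: so near the sum came to the barrier at ωB97M-V/def2-TZVP in eight of ten or more of these steps. Tried on this step: 8.9 kcal/mol expected, 9.2 kcal/mol found at ωB97M-V/def2-TZVP: off by 0.3 kcal/mol, inside the allowance.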